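Let us put the two partners on the board and read what is drawn. The aldehyde is `COCC=O`, with labels `C[O:2][CH2:3][CH:8]=[O:1]`: a carbonyl carbon C8 carrying the oxygen O1, next to it the methylene carbon C3, and on C3 the ether oxygen O2 with its methyl group. The other partner is `[OH:5][N:9]=[O:7]`: nitrogen N9 between the oxygen O7 and the hydroxyl oxygen O5, which carries H5. The product is `C[O:2][CH:8]([OH:1])[CH2:3][N+:9]([O-:7])=[O:5]`. Comparing the two sides, three bonds form and two break. C3-N9 forms, C8-O2 forms and O1-H5 forms. C3-O2 breaks and O5-H5 breaks. So the methoxy group leaves C3 and arrives on the neighbouring carbon, nitrogen takes the vacated place, and the hydrogen crosses from one partner to the other. C8-O1 and N9-O7 drop to single bonds, and N9-O5 rises to a double bond. The reacting atoms make a ring of seven atoms at the transition state.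

What would one say from the structures alone? The forecaster reasoned that the hydrogen is the easy part, and it expected O5-H5 to change before C8-O2. The forecaster thought that a hydrogen arriving on O1 would invite O2 to bridge toward C8, that this would weaken the hold of O2 on C3, and that C3 would then be open to N9. With the hydrogen moved and the heavy atoms still to go, it expected a path in two stages. The transition state should then belong to the heavy-atom part and should be late. The forecaster argued that so much reorganisation in one saddle point would cost a great deal, so it expected a very high barrier.

Now we follow the path, and we need two conventions. On energies: unless something else is named, an energy here is an electronic energy at B3LYP-D3(BJ)/def2-SVP in the gas phase, and a barrier is counted from the complex of the two partners. On the bonds: by bond order is meant the Wiberg bond order in the IAO basis.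

Where does the top of the path lie, and how do the five bonds stand there? We look at O2 between its two carbons, at H5 between its two oxygens, and at the distance from N9 to C3: at 47% of the stretch of the path in which the bonds change the electronic energy at B3LYP-D3(BJ)/def2-SVP in the gas phase is 47.9 kcal/mol above the complex of the two partners, with C3-N9 at 2.18 Å (bond order 0.28), C8-O2 at 1.65 Å (0.58), O1-H5 at 1.27 Å (0.38), C3-O2 at 1.84 Å (0.46), O5-H5 at 1.17 Å (0.48). In the calculation, the transition state lies at 47% of the stretch of the path in which the bonds change. On that location, the blind forecast that the transition state would be late does not hold: judged by how far the bond changes have come, the transition state is central.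

How high is that? The path itself has a 47.9 kcal/mol barrier in electronic energy above the complex of the two partners at B3LYP-D3(BJ)/def2-SVP in the gas phase. A single-point energy on the same geometry yields a 51.7 kcal/mol barrier in electronic energy above the complex of the two partners at ωB97M-V/def2-TZVP//B3LYP-D3(BJ)/def2-SVP in the gas phase. As for the height, the blind forecast of 55.0 kcal/mol for the barrier in electronic energy above the complex of the two partners at B3LYP-D3(BJ)/def2-SVP in the gas phase came out 7.1 kcal/mol too high.

Next we ask how the bonds pair up. For the migrating oxygen, along the path C8-O2 and C3-O2 change together. For the hydrogen, along the path O1-H5 and O5-H5 change together. The carbon-nitrogen bond deserves its own look, and at the transition state, C3-O2 is further along than C3-N9. The blind forecast that O5-H5 would change before C8-O2 along the path is one that the numbers lean against: the bond orders at the transition state put C8-O2 ahead, though not by enough on every measure for a firm call. Regarding the outline of the path, the forecast that the path would run in two stages does not hold: the path has a single stage.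

What remains is the product end, where we look at the same five contacts once more: at 100% of the stretch of the path in which the bonds change the electronic energy at B3LYP-D3(BJ)/def2-SVP in the gas phase is 2.3 kcal/mol below the complex of the two partners, with C3-N9 at 1.58 Å (bond order 0.85), C8-O2 at 1.42 Å (0.95), O1-H5 at 0.98 Å (0.75), C3-O2 at 2.39 Å (0.05), O5-H5 at 1.67 Å (0.12).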